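The bonds to be made and broken can be read off `O=C/[CH:2]=[CH:7]/[CH2:4][N:6]=[N+:9]=[N-:5]>>O=C[C@H:2]([N:5]=[N+:9]=[N-:6])[CH:7]=[CH2:4]`: N5-C2 forms and N6-C4 breaks. As drawn, from left to right, this step is a [3,3]-sigmatropic shift of an allylic azide (Winstein rearrangement).

What sits on the reacting atoms? C2 carries the carbonyl group and is double-bonded to C7. C4 is a methylene carbon joined to C7, and it holds the azide through N6. In the product, C2 holds the azide through N5, the terminal nitrogen of the azide in the reactant. Read from the drawing, C4-C7 rises to a double bond and C7-C2 drops to a single bond. The central azide atom N9 links N5 and N6 on both sides of the arrow.

How long are the two reacting bonds on their way through the step? The reactant has N6-C4 measuring 1.48 Å at the reactant end of the path, and the product has N5-C2 measuring 1.48 Å at the product end of the path. Between these two structures, the optimised transition state has 2.10 Å for N5-C2 and 2.18 Å for N6-C4 at the transition state.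

Which of the two has come further in electronic terms? The charges are IAO charges and the bond orders are of Wiberg's kind, in the IAO basis, at B3LYP-D3(BJ)/def2-SVP. This structure carries N5-C2 with a bond order of 0.36 at the transition state and N6-C4 with a bond order of 0.31. N5-C2 stands at 39% of its change in bond order, and N6-C4 stands at 68% of its change in bond order.

In what order do the two bonds change along the path? Along the path N6-C4 changes before N5-C2, and the path has a single stage. The calculation assigns this structure a synchronicity of 0.73 at the transition state.

What happens inside the azide, at N5-N9 and N9-N6? The transition state has N5-N9 with a bond order of 1.87 at the transition state and N9-N6 with a bond order of 1.94.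

N5 and C2 are the pair that meets in this step, so what becomes of the charge on these two atoms? The reactant has a charge of -0.18 e on N5 at the reactant end of the path and a charge of -0.20 e on C2. The transition state has a charge of -0.29 e on N5 at the transition state and a charge of -0.10 e on C2.

Where between reactant and product does this structure lie? The transition state is central, and on average the two forming and breaking bonds stand at 53% of their change in bond order at the transition state.

How high is the climb to it? What follows is electronic energy at ωB97M-V/def2-TZVP on geometries from B3LYP-D3(BJ)/def2-SVP in the gas phase wherever nothing else is named, with each barrier counted from the minimum at the reactant end of the path. The calculation gives a barrier in electronic energy above the minimum at the reactant end of the path at ωB97M-V/def2-TZVP//B3LYP-D3(BJ)/def2-SVP in the gas phase that comes to 28.9 kcal/mol.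

Where does the step end, with the azide on C2 and the double bond between C7 and C4? The path closes with a 3.0 kcal/mol reaction energy in electronic energy between the minima at the two ends of the path at ωB97M-V/def2-TZVP//B3LYP-D3(BJ)/def2-SVP in the gas phase.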